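Notes to self on the ring closure of `C[C:4]#[N+:2][CH2-:8]` with `C[C:7]([N+](=O)[O-])=[CH2:9]`. Start with what sits where. In the ylide, C4 carries a methyl group and is triply bonded to N2, which bears the formal positive charge. C8 is a bare methylene end with the formal negative charge, also attached to N2. In the alkene, C7 carries both a methyl group and the nitro group, and C9 is a plain methylene end. Each partner therefore has one substituted carbon and one unsubstituted carbon, and the two can be lined up in two ways.

The fork. On the substituted carbon at substituted carbon path, C4-C7 forms and C8-C9 forms, giving `C[C:4]1=[N:2][CH2:8][CH2:9][C@@:7]1(C)[N+](=O)[O-]`. On the substituted carbon at unsubstituted carbon path, C4-C9 forms and C8-C7 forms, giving `C[C:4]1=[N:2][CH2:8][C@@:7](C)([N+](=O)[O-])[CH2:9]1`. Both products are five-membered rings, and both keep the methyl and nitro groups on one ring carbon. What differs is whether that carbon is joined to C4 or to C8.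

What would one expect from the drawings alone? The forecaster reasoned that C4 would be the nucleophilic end of the ylide and that C9 would be the electrophilic end of the alkene. The forecaster argued that joining these two would leave the growing negative charge on C7, where the nitro group could take it up. For the rival alignment the forecaster thought that C4 and C7 would meet as the two carbons carrying the most substituents, and that charge arriving on C9 would have no nitro group beside it. The forecaster expected that the substituted carbon at unsubstituted carbon path would have the clearly lower barrier.

Convention for everything below: the level is ωB97M-V/def2-TZVP//B3LYP-D3(BJ)/def2-SVP in the gas phase and the energies are given in electronic energy, unless something else is named; a barrier is counted from the separated molecules. On the barriers, the blind forecast that the substituted carbon at unsubstituted carbon path would have the lower barrier does not hold: the barrier in electronic energy above the separated molecules at ωB97M-V/def2-TZVP//B3LYP-D3(BJ)/def2-SVP in the gas phase on the substituted carbon at unsubstituted carbon path, -1.3 kcal/mol, and that on the substituted carbon at substituted carbon path, -1.2 kcal/mol, are about the same.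

Now each saddle point by its geometry. The optimised structure has 2.56 Å for C4-C7 and 2.50 Å for C8-C9 at the transition state of the substituted carbon at substituted carbon path. For the other alignment, C8-C7 at the transition state of the substituted carbon at unsubstituted carbon path, 2.85 Å, is longer than C4-C9, 2.33 Å. As for the position along the path, the transition state is early in both paths.

Charges next, and for these the charges are IAO charges and the bond orders are of Wiberg's kind, in the IAO basis, at B3LYP-D3(BJ)/def2-SVP. At the ylide's methyl-bearing carbon, the charge on C4 at the transition state of the substituted carbon at substituted carbon path, 0.10 e, is more positive than that at the transition state of the substituted carbon at unsubstituted carbon path, 0.07 e. At the methylene end of the ylide, the charge on C8 at the transition state of the substituted carbon at substituted carbon path, -0.28 e, is more negative than that at the transition state of the substituted carbon at unsubstituted carbon path, -0.25 e.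

The product side deserves one line as well: the reaction energy in electronic energy between the separate, relaxed molecules of the two sides at ωB97M-V/def2-TZVP//B3LYP-D3(BJ)/def2-SVP in the gas phase on the substituted carbon at substituted carbon path, -78.7 kcal/mol, is higher than that on the substituted carbon at unsubstituted carbon path, -79.9 kcal/mol.

At the geometry's own level, the barrier in electronic energy above the separated molecules at B3LYP-D3(BJ)/def2-SVP in the gas phase on the substituted carbon at unsubstituted carbon path, -5.3 kcal/mol, and that on the substituted carbon at substituted carbon path, -5.3 kcal/mol, are about the same.

Back to the main question of the fork: the barrier in electronic energy above the separated molecules at ωB97M-V/def2-TZVP//B3LYP-D3(BJ)/def2-SVP in the gas phase of the substituted carbon at substituted carbon path and that of the substituted carbon at unsubstituted carbon path lie 0.1 kcal/mol apart, which counts as about the same. Verdict to remember: the substituted carbon at unsubstituted carbon path and the substituted carbon at substituted carbon path lie too close to name a winner.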